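`CC(C)C[C:5]1=[CH:9][CH2:3]C[CH2:6]1`

One bond has to be made, H3-H6, and two have to be broken, H3-C3 and C6-H6, in the reaction `CC(C)C[C:5]1=[CH:9][CH2:3]C[CH2:6]1>>CC(C)C[C:5]1=[CH:6]C[CH:3]=[CH:9]1.[H][H]`. As drawn, from left to right, this step is a loss of dihydrogen from a five-membered ring (a 1,4-elimination across the ring). The reactant is a cyclopentene: its ring double bond is C9-C5, C5 bears an isobutyl group, and C9 bears one hydrogen. C3, bonded to C9, and C6, bonded to C5, are methylene carbons, linked through the one unlabelled ring carbon, a third methylene. On the product side stand two molecules: dihydrogen, made of H6 and H3, and a cyclopentadiene with the isobutyl group on C5. In that diene, C3 and C6 each carry one hydrogen. C9-C5 drops to a single bond, and C3-C9 and C5-C6 each rise to a double bond. The two levels differ in how the energy is computed, not in the structures: the geometries are those of B3LYP-D3(BJ)/def2-SVP; all energies are electronic energies in the gas phase; reaction energies are differences between the separate, relaxed molecules of the two sides. This step's reaction energy is 31.3 kcal/mol at B3LYP/def2-SVP and 32.8 kcal/mol at B3LYP-D3(BJ)/def2-SVP, a shift of +1.5 kcal/mol. For this class (210 counted steps), the median shift is +1.7 kcal/mol, with eight of ten between +1.4 kcal/mol and +2.1 kcal/mol; this step, one of those counted, lies inside that span. On a further step of the class, the class's rule gives that step's reaction energy at B3LYP-D3(BJ)/def2-SVP as the one at B3LYP/def2-SVP plus 1.7 kcal/mol, with a margin of 0.4 kcal/mol (how far that span reaches from its median); that margin is on the change of level alone. Worked on this step, 31.3 kcal/mol plus 1.7 kcal/mol makes 33.0 kcal/mol; at B3LYP-D3(BJ)/def2-SVP the calculation gives 32.8 kcal/mol; the difference, 0.2 kcal/mol, is inside the margin.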